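Stand with me at the reactant end of the path, where every bond is still as drawn. You have two molecules. One is `C/[N:3]=[NH+:9]/[C-:4](C)O`, a chain in which the carbon C4 carries a formal negative charge, a methyl group and a hydroxyl group; its neighbour N9 carries a formal positive charge and a hydrogen, and N9 is double-bonded to N3, which holds a methyl group of its own. The other molecule is methane, `[CH4:6]`, and you only need to watch its carbon C6 and one of its hydrogens, H6.

What has to happen to reach `C[NH:3][NH:9][C:4](C)(O)[CH3:6]`? Read it off the two drawings. C6-H6 breaks. N3-H6 forms, so that H6 ends up on nitrogen. C4-C6 forms, so that the methyl group ends up on the carbon that bears the hydroxyl group. Methane is split across the two ends of the three-atom unit N3, N9, C4, and the formal charges are gone in the product.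

That leaves you with questions that the drawings do not settle. Where on the path does the transition state lie? How high is it? And how do the three changing bonds stand relative to one another at the top?

Two conventions come in now. For the bonds, the bond orders are of Wiberg's kind, in the IAO basis. For the energies, the level is B3LYP-D3(BJ)/def2-SVP in the gas phase and the energies are given in electronic energy, unless something else is named; a barrier is counted from the complex of the two partners.

Now walk along the path until the energy stops going up, and look at H6 between its two neighbours and at the gap between the two carbons. The calculation finds that at 39% of the stretch of the path in which the bonds change the electronic energy at B3LYP-D3(BJ)/def2-SVP in the gas phase is 34.7 kcal/mol above the complex of the two partners, with C4-C6 at 2.44 Å (bond order 0.29), N3-H6 at 1.24 Å (0.52), C6-H6 at 1.47 Å (0.42). Is this the saddle point? Yes: the transition state lies at 39% of the stretch of the path in which the bonds change. And how is that position to be judged? Here judged by how far the bond changes have come, the transition state is central.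

Next, compare the three bonds at this place. Take the two bonds to H6 as a pair: at the transition state, C6-H6 and N3-H6 are about equally far along. What about the carbon-carbon bond? On that, at the transition state, C4-C6 is less advanced than N3-H6. Does the path split into separate episodes? In the computed profile, along the path the bonds change in one stage.

Now the height. The climb to this saddle point comes out as a 34.7 kcal/mol barrier in electronic energy above the complex of the two partners at B3LYP-D3(BJ)/def2-SVP in the gas phase. With the energy re-evaluated on the same geometries, you get a 34.8 kcal/mol barrier in electronic energy above the complex of the two partners at ωB97M-V/def2-TZVP//B3LYP-D3(BJ)/def2-SVP in the gas phase.

Move on past the top, toward the product. What is there to look at now? Check whether H6 still has any tie to C6, see what N3 holds, and above all keep your eye on the distance between C4 and C6. On the product side, at 75% of the stretch of the path in which the bonds change the electronic energy at B3LYP-D3(BJ)/def2-SVP in the gas phase is 15.1 kcal/mol above the complex of the two partners, with C4-C6 at 2.10 Å (bond order 0.73), N3-H6 at 1.02 Å (0.85), C6-H6 at 1.92 Å (0.06).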